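In `C/[N:7]=[CH:8]/[CH:5]=[C:6](/c1ccco1)[CH3:3]>>C[NH:7]/[CH:8]=[CH:5]\[C:6](c1ccco1)=[CH2:3]`, the bonds at stake are plain: H3-C3 has to break and H3-N7 has to form. One hydrogen, H3, leaves the methyl carbon C3 and ends on the nitrogen N7, which keeps its own methyl group. What else has to change in the drawing? C3-C6 rises to a double bond and C5-C8 rises to a double bond, while C6-C5 drops to a single bond and C8-N7 drops to a single bond. The five-membered oxygen ring on C6 is drawn alike on both sides.

As drawn, from left to right, this step is a [1,5] sigmatropic shift of hydrogen from a methyl group, cis to the imine carbon and facing the lone pair of nitrogen, to the nitrogen of a 1-azadiene, giving a dienamine.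

What has to be known before a barrier for this step means anything? To begin with, where its structures come from. The saddle point and the minima on both sides were optimised at B3LYP-D3(BJ)/def2-SVP, and every other level here is a single point on those geometries. Two further levels are on hand: M06-2X/6-31G(d) and PBE0-D3(BJ)/def2-TZVP. Three questions stay open. What does going to each of them do to the barrier? What height does the barrier have at each level? And what becomes of the reaction energy?

For the numbers ahead, here the level is B3LYP-D3(BJ)/def2-SVP in the gas phase, energies are told in electronic energy and a barrier is measured from the reactant at its lowest located minimum, save where something else is named.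

Take one level at a time, the shift before the height. What does the change to M06-2X/6-31G(d) do to the barrier? In electronic energy in the gas phase, the change from B3LYP-D3(BJ)/def2-SVP to M06-2X/6-31G(d)//B3LYP-D3(BJ)/def2-SVP raises the barrier, counted from the reactant at its lowest located minimum, by 5.5 kcal/mol. And the change to PBE0-D3(BJ)/def2-TZVP? In electronic energy in the gas phase, the change from B3LYP-D3(BJ)/def2-SVP to PBE0-D3(BJ)/def2-TZVP//B3LYP-D3(BJ)/def2-SVP moves the barrier, counted from the reactant at its lowest located minimum, by 0.6 kcal/mol: the two values count as about the same.

Shifts are differences, and a sceptic still wants the heights themselves. What are they? With the saddle point and the minima on both sides kept as optimised at B3LYP-D3(BJ)/def2-SVP, the barrier in electronic energy above the reactant at its lowest located minimum in the gas phase comes to 26.2 kcal/mol at B3LYP-D3(BJ)/def2-SVP, 31.7 kcal/mol at M06-2X/6-31G(d) and 26.8 kcal/mol at PBE0-D3(BJ)/def2-TZVP.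

The product side still needs its number. There N7 bears the former H3, and C3 is a methylene end. How does that structure stand against the reactant at each level? The calculation finds a reaction energy of 6.5 kcal/mol at B3LYP-D3(BJ)/def2-SVP in the gas phase, in electronic energy, between the reactant and the product, each at its lowest located minimum. The next single point brings a reaction energy of 9.6 kcal/mol at M06-2X/6-31G(d)//B3LYP-D3(BJ)/def2-SVP in the gas phase, in electronic energy, between the reactant and the product, each at its lowest located minimum. The remaining one brings a reaction energy of 7.0 kcal/mol at PBE0-D3(BJ)/def2-TZVP//B3LYP-D3(BJ)/def2-SVP in the gas phase, in electronic energy, between the reactant and the product, each at its lowest located minimum.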